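The bonds that have to be made and broken are read from the labelled reaction: `C[C:7](/[CH:1]=[C:8](/C=O)[CH:6]=[CH2:9])=[C:2]=O>>C[C:7]1=[CH:1][C:8](C=O)=[CH:6][CH2:9][C:2]1=O`. As drawn, from left to right, this step is a six-electron ring closure of a dienylketene to a cyclohexa-2,4-dienone. The one bond to be made is C2-C9, between the ketene carbon and the terminal methylene carbon. No sigma bond breaks. In the open reactant, C2 carries the oxygen by a double bond and is double-bonded to C7 on its other side. C7 bears a methyl group and is singly bonded to C1, a methine carbon double-bonded to C8. C8 bears a formyl group and is singly bonded to C6, and C6 is double-bonded to C9. C2-C7 drops to a single bond, C1-C8 drops to a single bond, and C6-C9 drops to a single bond. C7-C1 rises to a double bond, and C8-C6 rises to a double bond. The product contains a six-membered carbocycle of C2, C7, C1, C8, C6 and C9, with C2 as its ketone carbon, flanked by C7 and the ring methylene C9. A solvent model enters by single points alone, on the geometries optimised in the gas phase; all barriers rest on electronic energies from B3LYP-D3(BJ)/def2-SVP; as its zero a barrier has the minimum at the reactant end of the path. The barrier of this step is 5.2 kcal/mol in the gas phase, 4.9 kcal/mol in a conductor-like polarizable continuum model of acetonitrile; the shift with the change of medium is -0.3 kcal/mol. Among the steps counted for the class, 67 in all, the shift of the barrier has -0.4 kcal/mol as its median and -0.5 kcal/mol to -0.1 kcal/mol as the span of eight in ten; this step, itself counted, lies within that span. Should a further step of the class come up, take 0.4 kcal/mol off the value in the gas phase, and the result estimates that step's barrier in the conductor-like model of acetonitrile; that estimate has a margin of 0.3 kcal/mol (so far does the span reach from its median); such a margin leaves the continuum model's own error aside; more than half of the median shift is margin here (0.3 kcal/mol of 0.4 kcal/mol): the direction carries to a further step, the size much less so. On the present step 5.2 kcal/mol less 0.4 kcal/mol comes out at 4.8 kcal/mol; in the conductor-like model of acetonitrile the calculation finds 4.9 kcal/mol, a distance of 0.1 kcal/mol, inside the margin; had nothing been taken off, 0.3 kcal/mol would lie between the two.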